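In `CN(C)C(=O)[C@@]1(C)C[C@H:1]2[CH:9]=[CH:2][C@@H:8]1[N:7]=[N:4]2>>CN(C)C(=O)[C@@]1(C)C[CH:1]=[CH:9][CH:2]=[CH:8]1.[N:4]#[N:7]`, the bonds that have to break are C1-N4 and N7-C8. The step drawn here, read from left to right, is a retro-Diels-Alder loss of dinitrogen from the bicyclic adduct of an azine and an alkene. The reactant, `CN(C)C(=O)[C@@]1(C)C[C@H:1]2[CH:9]=[CH:2][C@@H:8]1[N:7]=[N:4]2`, has C1 and C8 as its two bridgehead carbons, and each carries one hydrogen. Three bridges run between them. One is the pair N4 and N7, joined by a double bond. One is the pair C9 and C2, also joined by a double bond, with C9 on C1 and C2 on C8. The third starts with a methylene on C1 and reaches C8 through a ring carbon that carries a methyl group and the dimethylamide group. No new bond appears between atoms that were apart in the reactant. Two molecules stand on the product side. One is dinitrogen, `[N:4]#[N:7]`, and there N4-N7 rises to a triple bond. The other is `CN(C)C(=O)[C@]1(C)[CH:8]=[CH:2][CH:9]=[CH:1]C1`, a six-membered carbon ring with two neighbouring double bonds. In it C1-C9 rises to a double bond, C8-C2 rises to a double bond, and C2-C9 drops to a single bond. C1 and C8, both drawn as stereocentres in the reactant, are alkene carbons in this ring. The geometries come from B3LYP-D3(BJ)/def2-SVP and stay the same at both levels; the comparison is of electronic energies in the gas phase; by reaction energy is meant the difference between the separate, relaxed molecules of the two sides. This step's reaction energy is -40.8 kcal/mol at B3LYP/def2-SVP and -35.4 kcal/mol at B3LYP-D3(BJ)/def2-SVP: a shift of +5.4 kcal/mol. Within the class, over 538 counted steps, the same change of level shifts the reaction energy by +5.4 kcal/mol in the median, by +4.8 kcal/mol to +5.9 kcal/mol in eight of ten; this step is among those counted and lies inside that span. With a further step of this class in hand, add 5.4 kcal/mol to the value at B3LYP/def2-SVP, and the result estimates its reaction energy at B3LYP-D3(BJ)/def2-SVP, give or take 0.6 kcal/mol (how far the span above reaches from its median); what the margin covers is the shift's spread among the counted steps, not the error of either level. Worked on this step, -40.8 kcal/mol plus 5.4 kcal/mol makes -35.4 kcal/mol: the value at B3LYP-D3(BJ)/def2-SVP, to the tenth.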